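Which bonds have to be made and broken in `C1COC([C:8](=[O:7])[SiH3:1])O1>>C1COC([C:8][O:7][SiH3:1])O1`?

Si1-O7 is the bond to make and Si1-C8 the bond to break. The step drawn here, read from left to right, is a 1,2-shift of silicon from carbon to oxygen in an acylsilane. The reactant, `[O:7]=[C:8]([SiH3:1])C1OCCO1`, is the acylsilane: C8 carries a double bond to O7, a single bond to Si1 and a single bond to a ring carbon. That ring has five members, three carbons and two oxygens. Both ring oxygens are bonded to the carbon that bears C8, and this carbon also holds one hydrogen, while the other two ring carbons are methylene groups bonded to each other. Si1 carries three hydrogens. The product, `[SiH3:1][O:7][C:8]C1OCCO1`, is a carbene: C8 is drawn with two bonds only, one to O7 and one to the ring carbon, and it holds no hydrogen. O7 links C8 to Si1, and C8-O7 drops to a single bond.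

The geometries come from B3LYP-D3(BJ)/def2-SVP and stay the same at both levels; electronic energies in the gas phase are used throughout; reaction energies are differences between the reactant and the product, each at its lowest located minimum. At M06-2X/def2-TZVP this step's reaction energy is 28.4 kcal/mol; at ωB97M-V/def2-TZVP it is 29.3 kcal/mol: the reaction energy shifts by +0.9 kcal/mol. Among the 105 steps counted for this class, the shift has its median at +0.6 kcal/mol; +0.3 kcal/mol to +0.8 kcal/mol holds eight of ten; this step, one of those counted, lies over that span. For a further step in this class, add 0.6 kcal/mol to the value at M06-2X/def2-TZVP, and the result estimates its reaction energy at ωB97M-V/def2-TZVP, allowing 0.3 kcal/mol, that span's farthest reach from its median; that margin is on the change of level alone. Applied to this step, the rule turns 28.4 kcal/mol into 29.0 kcal/mol (plus 0.6 kcal/mol); the value computed at ωB97M-V/def2-TZVP is 29.3 kcal/mol; the difference, 0.3 kcal/mol, is inside the margin; since the margin is the span's longer side, a step beyond the end nearer the median can still lie inside it.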